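Notes to self on the ring contraction of `C[c:1]1o[c:5](=O)[nH:6][c:3]1O`. The atoms that matter make a ring of four at the transition state: C1, C3, N6 and C5. Labelled, the whole thing is `C[c:1]1o[c:5](=O)[nH:6][c:3]1O>>[H]/[N:6]=[C:3](\O)[C@@:1]1(C)O[C:5]1=O`.

Reading the reactant as drawn: a five-membered ring with one oxygen and one nitrogen. C1 carries the methyl group and is bonded to the ring oxygen and to C3. C3 carries the hydroxyl group and is bonded to N6. N6 carries a hydrogen and is bonded to the carbonyl carbon C5, which is in turn bonded to the ring oxygen. In the product `[H]/[N:6]=[C:3](\O)[C@@:1]1(C)O[C:5]1=O` there is a three-membered ring made of C1, the old ring oxygen and C5, with the carbonyl oxygen still on C5. The rest hangs off C1 as a side chain.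

Bond bookkeeping from the drawings. C5-C1 forms. N6-C5 breaks. N6-C3 rises to a double bond, and C3-C1 drops to a single bond. So C5 lets go of nitrogen and attaches to carbon, while keeping its bond to the ring oxygen.

Questions to carry along the path. Where do C5-C1 and N6-C5 stand near the start of the stretch, and where near its end? Where does each reach the midpoint of its change? Where does the transition state lie? How high is the barrier?

Conventions before any numbers: by bond order is meant the Wiberg bond order in the IAO basis, and energies are given in electronic energy at B3LYP-D3(BJ)/def2-SVP in the gas phase, unless something else is named, and a barrier is counted from the minimum at the reactant end of the path.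

Start at the reactant end and look at the distance across the ring from C5 to C1, and at the bond from C5 to nitrogen. 3% into the stretch of the path in which the bonds change, the electronic energy at B3LYP-D3(BJ)/def2-SVP in the gas phase stands at 31.1 kcal/mol above the minimum at the reactant end of the path; C5-C1 is 2.15 Å long (bond order 0.01), N6-C5 is 1.45 Å long (0.98).

Next, the midpoints of the two changes. In the calculation N6-C5 reaches half of its change at 55% of the stretch of the path in which the bonds change, and C5-C1 reaches half of its change at 62% of that stretch.

Now the location of the saddle point. On the computed path the transition state comes at 61% of that stretch, and judged by how far the bond changes have come, the transition state is central. As for the profile as a whole, the path has a single stage.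

Move on past the top and look at the same two contacts again, this time on the product side. 74% into the stretch of the path in which the bonds change, the electronic energy at B3LYP-D3(BJ)/def2-SVP in the gas phase stands at 67.7 kcal/mol above the minimum at the reactant end of the path; C5-C1 is 1.64 Å long (bond order 0.67), N6-C5 is 1.98 Å long (0.28).

What is left is the height of the top itself. The path's own level gives a 73.2 kcal/mol barrier in electronic energy above the minimum at the reactant end of the path at B3LYP-D3(BJ)/def2-SVP in the gas phase. The single-point check on the same geometries yields a 71.2 kcal/mol barrier in electronic energy above the minimum at the reactant end of the path at ωB97M-V/def2-TZVP//B3LYP-D3(BJ)/def2-SVP in the gas phase.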